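`O=C=N[C:4](=O)[C:9]#[N:2]`

A: Two bonds are at stake: C4-N2 forms and C4-C9 breaks. The reactant is `O=C=N[C:4](=O)[C:9]#[N:2]`, the product `O=C=N[C:4](=O)[N+:2]#[C-:9]`.

B: Read the structures to me in words.

A: C4 is a carbonyl carbon. On one side it bears the isocyanate nitrogen, and that group is drawn the same in reactant and product. On the other side it bears the cyano group, attached through its carbon, C9. In the product the same two atoms are attached through the nitrogen, N2, which now carries a formal positive charge, while C9 is terminal and carries a formal negative charge.

B: So the cyano group changes the end by which it is attached to C4. Which atoms take part at the transition state?

A: C4, C9 and N2. The reacting atoms form a ring of three atoms there.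

B: Then my questions. Where do C9 and N2 stand relative to C4 at the reactant end of the bond changes, and at the product end? Where between these does the transition state lie? How high is the barrier? Does the path pause anywhere?

A: Two conventions before any value. On bonding, bond orders are Wiberg bond orders in the IAO basis. On energies, unless something else is named, an energy here is an electronic energy at B3LYP-D3(BJ)/def2-SVP in the gas phase, and a barrier is counted from the minimum at the reactant end of the path.

B: Start at the reactant end. I want the distance from C4 to each end of the cyano group, and the energy that goes with it.

A: In the calculation, at 4% of the stretch of the path in which the bonds change the electronic energy at B3LYP-D3(BJ)/def2-SVP in the gas phase is 28.2 kcal/mol above the minimum at the reactant end of the path, with C4-N2 at 2.21 Å (bond order 0.06), C4-C9 at 1.53 Å (0.89).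

B: Now the top. Where is it on this scale?

A: According to the computed path, the transition state lies at 44% of the stretch of the path in which the bonds change. As for its character, judged by how far the bond changes have come, the transition state is central.

B: Show me both distances from C4 at that place.

A: There, at 44% of the stretch of the path in which the bonds change the electronic energy at B3LYP-D3(BJ)/def2-SVP in the gas phase is 48.2 kcal/mol above the minimum at the reactant end of the path, with C4-N2 at 1.87 Å (bond order 0.36), C4-C9 at 1.86 Å (0.43).

B: You said I may ask when each bond crosses its midpoint.

A: For the new bond, C4-N2 is half changed at 55% of the stretch of the path in which the bonds change. For the old one, C4-C9 is half changed at 39% of that stretch.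

B: I take these as they stand. Is there any resting place on the way, an intermediate with the cyano group detached?

A: On that, the path runs in one stage.

B: Next the product end. What I want to see there is whether N2 has settled on C4 and how distant C9 has become.

A: The optimised path shows that at 98% of the stretch of the path in which the bonds change the electronic energy at B3LYP-D3(BJ)/def2-SVP in the gas phase is 24.8 kcal/mol above the minimum at the reactant end of the path, with C4-N2 at 1.45 Å (bond order 0.89), C4-C9 at 2.29 Å (0.05).

B: That leaves the height. State the barrier of the path itself, and then say whether a second level was applied to the same geometries.

A: The path has a barrier in electronic energy above the minimum at the reactant end of the path at B3LYP-D3(BJ)/def2-SVP in the gas phase that comes to 48.2 kcal/mol.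

B: And the second level?

A: A single-point evaluation yields a barrier in electronic energy above the minimum at the reactant end of the path at ωB97M-V/def2-TZVP//B3LYP-D3(BJ)/def2-SVP in the gas phase that comes to 42.5 kcal/mol.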